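`c1csc([C:8]#[N+:4][O-:5])c1.CS/[CH:2]=[CH:3]/C`

Five atoms make up the ring in which the bonds change: C8, N4, O5, C3 and C2. Take nobody's word for that ring; read the drawing: `c1csc([C:8]#[N+:4][O-:5])c1.CS/[CH:2]=[CH:3]/C>>CS[C@H:2]1[C:8](c2cccs2)=[N:4][O:5][C@@H:3]1C`. As drawn, from left to right, this step is a 1,3-dipolar cycloaddition of a nitrile oxide to an alkene.

By bond order is meant the Wiberg bond order in the IAO basis, by charge the IAO charge. Now check the drawing atom by atom. On the left stand two molecules. In `[O-:5][N+:4]#[C:8]c1cccs1`, C8 carries the thiophene ring and is joined to N4 by a triple bond, and N4 in turn is bonded to O5. In `C/[CH:3]=[CH:2]/SC`, C2 carries the methylthio group, C3 carries the methyl group, and a double bond joins C2 to C3. On the right stands `CS[C@H:2]1[C:8](c2cccs2)=[N:4][O:5][C@@H:3]1C`, with one new ring of five atoms that holds C8, N4, O5, C3 and C2, and with the thiophene ring still on C8. Two bonds form, C8-C2 and O5-C3. C2-C3 drops to a single bond. C8-N4 is drawn triple on the left and double on the right.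

That much can be read off the structures, and the rest has to be earned from the calculation. Where on the way does the transition state stand, how high is the barrier, and how much energy does the whole reaction involve? Every answer below is the calculation's and nobody else's.

What follows is electronic energy at B3LYP-D3(BJ)/def2-SVP in the gas phase, with each barrier counted from the complex of the two partners, wherever nothing else is named.

Where does the transition state lie? 32% of the stretch of the path in which the bonds change lies before the transition state. And by bond order, where does it stand? The two forming bonds have made 27% of their change in bond order at the transition state, on average: by that measure (under 40% early, over 60% late) it is early; where it lies on the way, in per cent of the stretch, is another measure.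

Now test C8-C2 and O5-C3 directly: what does each measure, and how high does the energy stand? Once 32% of the stretch of the path in which the bonds change lies behind, the electronic energy at B3LYP-D3(BJ)/def2-SVP in the gas phase has come to 18.5 kcal/mol above the complex of the two partners; C8-C2 measures 2.21 Å (bond order 0.30), O5-C3 measures 2.29 Å (0.23).

And the barrier, stated outright? The climb comes out as an 18.5 kcal/mol barrier above the complex of the two partners, in electronic energy at B3LYP-D3(BJ)/def2-SVP in the gas phase. Beside it stands a 20.7 kcal/mol barrier above the complex of the two partners, in electronic energy at ωB97M-V/def2-TZVP//B3LYP-D3(BJ)/def2-SVP in the gas phase.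

The path has a single stage.

Further along, what do C8-C2 and O5-C3 measure, and on which side of the complex of the two partners does the energy stand? Once 76% of the stretch of the path in which the bonds change lies behind, the electronic energy at B3LYP-D3(BJ)/def2-SVP in the gas phase has come to 6.1 kcal/mol below the complex of the two partners; C8-C2 measures 1.70 Å (bond order 0.86), O5-C3 measures 1.89 Å (0.67).

One caution: the point at 76% of that stretch is not the path's end: its energy stands 30.1 kcal/mol above the minimum at the product end of the path. The calculation gives a reaction energy that comes to -36.2 kcal/mol between the minima at the two ends of the path, in electronic energy at B3LYP-D3(BJ)/def2-SVP in the gas phase. This step's reaction energy is better taken from ωB97M-V/def2-TZVP, which on the same geometries gives -45.6 kcal/mol.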